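`CC[C:4]#[N+:5][CH2-:7].C/[N:6]=[CH:3]/CC(F)(F)F`

Which atoms of these two molecules join, and what sits on each of them?

An ethyl group sits on C4, a methyl group on N6, and a trifluoroethyl group on C3, as the drawing shows: `CC[C:4]#[N+:5][CH2-:7].C/[N:6]=[CH:3]/CC(F)(F)F>>CC[C:4]1=[N:5][CH2:7][N:6](C)[C@@H:3]1CC(F)(F)F`. The step drawn here, read from left to right, is a 1,3-dipolar cycloaddition of a nitrile ylide to an imine.

In the ylide, C4 is triply bonded to N5, and N5 bears the formal positive charge. N5 is also joined to C7, a methylene carbon with the formal negative charge. In the imine, N6 is double-bonded to C3, which also holds one hydrogen. Two bonds form. C4-C3 joins the ethyl-bearing carbon of the ylide to the imine carbon, and C7-N6 joins the methylene end of the ylide to the imine nitrogen. C3-N6 drops to a single bond. The carbon-nitrogen triple bond of the ylide is a double bond in the product, which carries no formal charge. The product is a ring of five atoms, C3, C4, N5, C7 and N6, drawn with C3 as a stereocentre.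

Nothing was optimised in a solvent model: the gas-phase geometries are kept, and the energy in such a model is computed on them as they are; each barrier stands above the separated molecules; every barrier here is an electronic energy at B3LYP-D3(BJ)/def2-SVP. For this step the calculation gives a barrier of 2.5 kcal/mol in the gas phase and of 3.0 kcal/mol in a conductor-like polarizable continuum model of toluene: the change of medium shifts the barrier by +0.5 kcal/mol. With 31 steps of this class counted, this change of medium moves the barrier by +0.9 kcal/mol in the median; +0.4 kcal/mol to +1.6 kcal/mol covers eight of ten steps; this step, itself counted, lies within that span. When a further step of the class is taken up, the estimate of the barrier in the conductor-like model of toluene is the value in the gas phase plus 0.9 kcal/mol; the margin on that is 0.7 kcal/mol, the farthest that the span runs from its median; such a margin leaves the continuum model's own error aside; the margin of this class is larger than half of its median shift (0.7 kcal/mol against 0.9 kcal/mol): in eight of ten counted steps the barrier shifts the same way, by +0.4 kcal/mol at one end and +1.6 kcal/mol at the other, so the class gives the direction and not the size. For the step at hand, 2.5 kcal/mol plus 0.9 kcal/mol gives 3.4 kcal/mol; in the conductor-like model of toluene the calculation finds 3.0 kcal/mol, and that leaves 0.4 kcal/mol, inside the margin; without the 0.9 kcal/mol of the rule the gap is 0.5 kcal/mol.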